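The reacting atoms of this case carry their groups in plain view: `C[N+:8](=[CH2:7])[N-:9]C(=O)C(F)(F)F.C[Se][CH:1]=[CH2:2]>>C[Se][C@H:1]1[N:9](C(=O)C(F)(F)F)[N:8](C)[CH2:7][CH2:2]1`. In `[CH2:7]=[N+:8](C)[N-:9]C(=O)C(F)(F)F`, N8 bears the formal positive charge, a methyl group and a double bond to C7, a methylene end. Its neighbour N9 bears the formal negative charge and the trifluoroacetyl group. In `[CH2:2]=[CH:1][Se]C`, C1 carries the methylseleno group and C2 is a methylene end. C7-C2 and N9-C1 form, while C7-N8 drops to a single bond and C2-C1 drops to a single bond. The drawn product `C[Se][C@@H:1]1[CH2:2][CH2:7][N:8](C)[N:9]1C(=O)C(F)(F)F` has a five-membered ring of C1, C2, C7, N8 and N9, with the methylseleno group on C1.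

The step drawn here, read from left to right, is a 1,3-dipolar cycloaddition of an azomethine imine to an alkene.

The saddle point of this step, exo in shape, and the minima on both sides were optimised at B3LYP-D3(BJ)/def2-SVP. Every other level here is a single point on those geometries. How high is the barrier at the geometry's own level? What does each other level give on these structures, and how far does each number lie from the first?

The setting, unless another is named: electronic energy, B3LYP-D3(BJ)/def2-SVP, the gas phase, with a barrier measured from the separated molecules. The step there has a barrier that comes to 3.6 kcal/mol above the separated molecules, in electronic energy at B3LYP-D3(BJ)/def2-SVP in the gas phase. A change of basis set alone yields a barrier that comes to 2.7 kcal/mol above the separated molecules, in electronic energy at B3LYP-D3(BJ)/6-31G(d)//B3LYP-D3(BJ)/def2-SVP in the gas phase. The next single point, on the original basis set, yields a barrier that comes to 3.1 kcal/mol above the separated molecules, in electronic energy at PBE0-D3(BJ)/def2-SVP//B3LYP-D3(BJ)/def2-SVP in the gas phase. Two further levels share a name and differ in basis set. One of them gives a barrier that comes to 7.9 kcal/mol above the separated molecules, in electronic energy at ωB97X-D/def2-SVP//B3LYP-D3(BJ)/def2-SVP in the gas phase, and its partner gives a barrier that comes to 11.6 kcal/mol above the separated molecules, in electronic energy at ωB97X-D/def2-TZVP//B3LYP-D3(BJ)/def2-SVP in the gas phase. The last level gives a barrier that comes to 11.3 kcal/mol above the separated molecules, in electronic energy at ωB97M-V/def2-TZVP//B3LYP-D3(BJ)/def2-SVP in the gas phase.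

Now the reaction energies, in the same order. The geometry's own level has a -46.9 kcal/mol reaction energy between the separate, relaxed molecules of the two sides, in electronic energy at B3LYP-D3(BJ)/def2-SVP in the gas phase. The change of basis set yields a -47.6 kcal/mol reaction energy between the separate, relaxed molecules of the two sides, in electronic energy at B3LYP-D3(BJ)/6-31G(d)//B3LYP-D3(BJ)/def2-SVP in the gas phase. Next stands a -55.3 kcal/mol reaction energy between the separate, relaxed molecules of the two sides, in electronic energy at PBE0-D3(BJ)/def2-SVP//B3LYP-D3(BJ)/def2-SVP in the gas phase. The pair of levels sharing a name gives a -54.0 kcal/mol reaction energy between the separate, relaxed molecules of the two sides, in electronic energy at ωB97X-D/def2-SVP//B3LYP-D3(BJ)/def2-SVP in the gas phase and a -45.4 kcal/mol reaction energy between the separate, relaxed molecules of the two sides, in electronic energy at ωB97X-D/def2-TZVP//B3LYP-D3(BJ)/def2-SVP in the gas phase. The last level gives a -47.0 kcal/mol reaction energy between the separate, relaxed molecules of the two sides, in electronic energy at ωB97M-V/def2-TZVP//B3LYP-D3(BJ)/def2-SVP in the gas phase.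

What remains is the distance of each barrier from the reference. For the change of basis set, with B3LYP-D3(BJ)/def2-SVP as the reference, B3LYP-D3(BJ)/6-31G(d)//B3LYP-D3(BJ)/def2-SVP moves the barrier, counted from the separated molecules, by no more than 0.9 kcal/mol, in electronic energy in the gas phase: the two values count as about the same. For the next single point, with B3LYP-D3(BJ)/def2-SVP as the reference, PBE0-D3(BJ)/def2-SVP//B3LYP-D3(BJ)/def2-SVP moves the barrier, counted from the separated molecules, by no more than 0.5 kcal/mol, in electronic energy in the gas phase: the two values count as about the same. Turning to the pair, with B3LYP-D3(BJ)/def2-SVP as the reference, ωB97X-D/def2-SVP//B3LYP-D3(BJ)/def2-SVP gives a barrier, counted from the separated molecules, that is 4.3 kcal/mol higher, in electronic energy in the gas phase. For its partner, with B3LYP-D3(BJ)/def2-SVP as the reference, ωB97X-D/def2-TZVP//B3LYP-D3(BJ)/def2-SVP gives a barrier, counted from the separated molecules, that is 8.0 kcal/mol higher, in electronic energy in the gas phase. Finally, with B3LYP-D3(BJ)/def2-SVP as the reference, ωB97M-V/def2-TZVP//B3LYP-D3(BJ)/def2-SVP gives a barrier, counted from the separated molecules, that is 7.7 kcal/mol higher, in electronic energy in the gas phase.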